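Which bonds have to be made, and which broken, in `COC(=O)C[N:9]=[N+:4]=[N-:3].FC(F)(F)[C:7]#[N:1]>>COC(=O)C[n:9]1[n:4][n:3][n:1][c:7]1C(F)(F)F`?

The step drawn here, read from left to right, is a 1,3-dipolar cycloaddition of an organic azide to a cyano group.

Two bonds form, N9-C7 and N3-N1. Nothing has to break. C7-N1 is a triple bond in the reactant and a ring bond in the product, and N4-N3 is drawn double in the azide and is a ring bond in the product.

What sits at the reacting atoms? The azide is methyl azidoacetate, a chain of three nitrogens in the order N9, N4, N3. N9 is bonded to a methylene carbon, which carries the methyl ester group. N4 bears a formal positive charge and N3 a formal negative charge. The partner is trifluoroacetonitrile, in which C7 carries the trifluoromethyl group and N1 is the terminal nitrogen.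

What is new in the product? It holds a five-membered tetrazole ring of four nitrogens and one carbon, closed through N9, N4, N3, N1 and C7. N9 now bears the methylene carbon and C7 the trifluoromethyl group, and the formal charges of the azide are gone.

The geometries come from B3LYP-D3(BJ)/def2-SVP; the barriers, electronic energies in the gas phase, count from the separated molecules. This step's barrier reads 11.5 kcal/mol at B3LYP-D3(BJ)/def2-SVP and 17.0 kcal/mol at ωB97M-V/def2-TZVP, a move by +5.5 kcal/mol. Eight of ten of the 31 steps of its class computed alike show a move between +4.8 kcal/mol and +8.6 kcal/mol, with a median of +5.5 kcal/mol: this step lies inside that span. For a next step computed alike expect the barrier at ωB97M-V/def2-TZVP within 3.1 kcal/mol of its barrier at B3LYP-D3(BJ)/def2-SVP plus the class's median: no fewer than eight of ten counted steps lay within the allowance. Before anything is added, this step's two barriers stand 5.5 kcal/mol apart; counting the median in, the sum is 17.0 kcal/mol, the distance 0.0 kcal/mol: within the allowance. This step is one of the 31 steps counted.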